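`CC[C:4](C(=[OH+])/[CH:3]=[CH:9]/C)=[CH2:1]`

What has to be made and what has to be broken among C1, C3, C4 and C9? Read it off the reaction as drawn: `CC[C:4](C(=[OH+])/[CH:3]=[CH:9]/C)=[CH2:1]>>CC[C+:4]1C(O)=[CH:3][C@H:9](C)[CH2:1]1`. As drawn, from left to right, this step is a Nazarov cyclisation.

What is the reactant? You are looking at a cation, a protonated divinyl ketone: the central carbon carries an oxygen with a hydrogen on it, and that oxygen holds the formal positive charge. Two alkene arms hang on this central carbon. On one arm stands C4, which bears an ethyl group and is double-bonded to C1, a bare methylene end. On the other arm stands C3, a carbon with one hydrogen, double-bonded to C9, which carries one hydrogen and a methyl group. The drawing has that methyl group and the central carbon trans across C3-C9.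

So which atoms meet? The two arm ends, C1 and C9. The C1-C9 bond is the one new bond, and nothing breaks outright. C1-C4 drops to a single bond, and C3-C9 drops to a single bond.

What do you have in the product? A five-membered carbon ring made of C1, C4, the central carbon, C3 and C9. Its new double bond joins C3 to the central carbon, which now bears a hydroxyl group, so this part of the ring is an enol. The formal positive charge now stands on C4, which keeps its ethyl group, and C9, with its methyl group and its hydrogen, is a new stereocentre.

The geometries come from B3LYP-D3(BJ)/def2-SVP; the barriers, electronic energies in the gas phase, count from the reactant at its lowest located minimum. This step's barrier is 16.6 kcal/mol at M06-2X/def2-TZVP and 15.8 kcal/mol at ωB97M-V/def2-TZVP: it moves by -0.8 kcal/mol. Eight of ten of the 130 steps of its class computed alike show a move between -1.4 kcal/mol and -0.2 kcal/mol, with a median of -0.7 kcal/mol: this step lies inside that span. For a next step of this class computed alike: add the class's median to the barrier at M06-2X/def2-TZVP and allow for 0.7 kcal/mol: in eight of ten or more of these steps the sum lay that near the barrier at ωB97M-V/def2-TZVP. This step's own sum, 15.9 kcal/mol, misses its barrier at ωB97M-V/def2-TZVP by 0.1 kcal/mol: within the allowance; without the median added the miss is 0.8 kcal/mol; this step is itself among the 130 steps counted.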